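A forecaster's first thought goes to the ring in this step: `[c:5]1([cH:3][cH:6][c:12]([c:9](OC)[cH:8]1)-c1c(c2c(cc(cc2oc1)O)O)=O)[O:4][CH2:1][CH:2]=[CH2:13]>>[O:4]=[C:5]1[CH:3]=[CH:6][C:12](=[C:9](OC)[C@H:8]1[CH2:13][CH:2]=[CH2:1])c1coc2cc(O)cc(c2c1=O)O`. This is the Claisen rearrangement of an allyl aryl ether.

What do the drawn structures show? In the reactant O4 joins the ring carbon C5 to an allyl chain of C1, C2 and C13, with the double bond between C2 and C13. C8 stands between C5 and C9. C9 bears a methoxy group, and C12 bears the chromone unit. Between reactant and product C1-O4 breaks and C13-C8 forms. C13-C2 drops to a single bond and C2-C1 rises to a double bond. In the product C5 bears O4 as a carbonyl oxygen, and C8 bears a hydrogen and the allyl chain.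

How high should the barrier be? The forecaster reasoned that the ring would stop being aromatic and that this loss would be the main cost of the step. The methoxy group on C9 should donate electron density to C8 and make that carbon more nucleophilic toward C13. The chromone unit on C12 was thought to be twisted and remote, with a small effect. The forecaster concluded that the barrier would lie close to that of the parent system.

What should the two reacting bonds look like at the saddle point? The forecaster pictured an allyl fragment loosely held over an aryloxy fragment. It expected extensive cleavage of C1-O4. It expected C13-C8 to be long there, since the ring should resist giving up its aromatic character until late.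

Now the calculation. The origin of the energies and structures is a neural network potential named OrbMol v2. The measure is gas-phase electronic energy, from the reactant-side minimum.

What is the barrier? The calculation returns a 39.4 kcal/mol barrier. The blind guess of 36.0 kcal/mol for the barrier lies 3.4 kcal/mol under the calculated value. The barrier comes from one initial conformer.

And the step as a whole? It comes out with a reaction energy of 9.8 kcal/mol, between the path's two minima.

How far have the bonds around the reacting atoms changed at the saddle point? GFN2-xTB supplied the Wiberg bond orders. The ring carbon C8 shows C5-C8 with a bond order of 1.19 at the saddle and C9-C8 with a bond order of 1.22. Around O4 and the chain stand O4-C5 with a bond order of 1.41, C2-C1 with a bond order of 1.47 and C13-C2 with a bond order of 1.46. The remaining ring bonds show C3-C6 with a bond order of 1.59 and C12-C9 with a bond order of 1.44.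

Now the bond that breaks. The saddle point shows C1-O4 with a bond order of 0.35. The optimised structures have a C1-O4 length of 1.42 Å in the path's first minimum and C1-O4 at 2.04 Å in the transition state. The forecast of 2.15 Å for C1-O4 is 0.11 Å longer than the calculated value.

The bond that forms remains. Here the saddle point carries C13-C8 with a bond order of 0.37. The computed structures hold C13-C8 at 1.56 Å at the product end and C13-C8 at 2.14 Å in the transition structure. The forecast of 2.30 Å for C13-C8 is 0.16 Å longer than the calculated value. The potential imitates ωB97M-V with def2-TZVPD. A shift fitted to DFT on similar steps lowered the energy of the saddle point by three tenths of a kcal/mol.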